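The question is how the step `C[c:6]1[n:8][n:5][n:1](-c2cccc(-c3ccco3)c2)[n:3]1>>C[C:6]#[N+:3][N-:1]c1cccc(-c2ccco2)c1.[N:8]#[N:5]` runs along its path and how high its barrier is.

The reactant has a five-membered ring of one carbon and four nitrogens. C6 carries the methyl group, and N1 carries the aryl ring with its furan substituent. N3 lies between C6 and N1, and N5 is joined to N8. C6-N8 and N1-N5 break, and N5 and N8 leave as dinitrogen. In the drawn product, C6 and N3 share a triple bond, N3 bears the positive charge and N1 the negative one. As drawn, from left to right, this step is a loss of dinitrogen from a 2,5-disubstituted tetrazole to a nitrile imine.

From these structures the forecaster reasoned that opening the ring and making the nitrile imine should be costly, and that the gain from dinitrogen would come only late along the path. The forecaster thought that the methyl group and the aryl ring would lower the barrier somewhat. The forecaster mistakenly judged C6-N8 to be weaker than N1-N5, though in such a tetrazole this N-N bond is the weaker one. It expected the methyl group to help the stretching of C6-N8, and it concluded that this bond would change before N1-N5. The forecaster expected a single saddle point with both bonds partly broken, and it concluded that the path would run in one stage. The forecaster reasoned that the step should cost energy overall yet gain much from the forming dinitrogen, and it concluded that the transition state would be central.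

Throughout what comes next, energies are given in electronic energy at B3LYP-D3(BJ)/def2-SVP in the gas phase, unless something else is named, and a barrier is counted from the minimum at the reactant end of the path. The bond orders are of Wiberg's kind, in the IAO basis.

For C6-N8 and N1-N5 on the climb, at 26% of the stretch of the path in which the bonds change the electronic energy at B3LYP-D3(BJ)/def2-SVP in the gas phase is 27.7 kcal/mol above the minimum at the reactant end of the path, with C6-N8 at 1.40 Å (bond order 1.14), N1-N5 at 1.83 Å (0.72).

Which of the two ring bonds changes sooner? The blind forecast that C6-N8 would change before N1-N5 along the path does not hold: along the path N1-N5 changes before C6-N8. In the calculation, N1-N5 reaches half of its change at 32% of the stretch of the path in which the bonds change, and C6-N8 reaches half of its change at 54% of that stretch. As for the shape of the path, the blind forecast that the path would run in one stage holds: along the path the bonds change in one stage.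

Where does the transition state lie? The transition state comes at 59% of the stretch of the path in which the bonds change. The blind forecast that the transition state would be central does not hold: judged by how far the bond changes have come, the transition state is late.

How high is the saddle point? The calculation gives a barrier in electronic energy above the minimum at the reactant end of the path at B3LYP-D3(BJ)/def2-SVP in the gas phase that comes to 39.4 kcal/mol. Beside it stands a barrier in electronic energy above the minimum at the reactant end of the path at ωB97M-V/def2-TZVP//B3LYP-D3(BJ)/def2-SVP in the gas phase that comes to 46.9 kcal/mol. Concerning the height, the blind forecast of 40.0 kcal/mol for the barrier in electronic energy above the minimum at the reactant end of the path at B3LYP-D3(BJ)/def2-SVP in the gas phase was 0.6 kcal/mol too high, which counts as a hit.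

On the far side of the saddle point, for C6-N8 and N1-N5, at 74% of the stretch of the path in which the bonds change the electronic energy at B3LYP-D3(BJ)/def2-SVP in the gas phase is 35.7 kcal/mol above the minimum at the reactant end of the path, with C6-N8 at 2.04 Å (bond order 0.25), N1-N5 at 2.29 Å (0.18).

The point at 74% of that stretch is not the path's end: its energy stands 17.0 kcal/mol above the minimum at the product end of the path. The step has a reaction energy in electronic energy between the minima at the two ends of the path at B3LYP-D3(BJ)/def2-SVP in the gas phase that comes to 18.7 kcal/mol.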